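`COC(=O)[N:1]=[N+:7]=[N-:2].C[CH:6]=[CH2:5]>>COC(=O)[N:1]1[N:7]=[N:2][C@H:6](C)[CH2:5]1`

`COC(=O)[N:1]=[N+:7]=[N-:2].O=[N+]([O-])[CH:6]=[CH2:5]>>COC(=O)[N:1]1[N:7]=[N:2][C@H:6]([N+](=O)[O-])[CH2:5]1`

Each of the two reactions drawn here, read from left to right, is a 1,3-dipolar cycloaddition of an azide to an alkene.

Single change between the two drawings: the methyl member carries a methyl group on C6, the nitro member a nitro group on C6. Note to self: the methyl of the ester on the azide is a separate group, present in both members.

The azide is the same molecule in both: a chain of three nitrogens, N1, N7 and N2, with a methyl ester carbonyl on N1 and N2 at the open end. Formal charges are plus on N7 and minus on N2. The other molecule is an alkene. C5 is its methylene end, C6 the carbon bearing the varied group, which makes it propene in the methyl member and nitroethene in the nitro member.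

In both reactions two bonds form, N1-C5 and N2-C6, and C5-C6 and N1-N7 each drop to a single bond. No atom leaves. The varied group sits directly on C6, a reacting atom that takes one of the new bonds.

Each product is a five-membered ring of N1, N7, N2, C6 and C5, with a double bond between N7 and N2 and the ester still on N1. C6 is a stereocentre in both products, bearing hydrogen and the varied group.

Which barrier is the lower is said only for gaps over 1.0 kcal/mol; every barrier below is an electronic energy at B3LYP-D3(BJ)/def2-SVP; for either member a barrier is the height above the separated molecules; the energies in both media rest on the geometries optimised in the gas phase.

The barriers in the gas phase are 13.9 kcal/mol for the methyl member and 11.7 kcal/mol for the nitro member; between the two lies a gap of 2.2 kcal/mol, the nitro member being the lower.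

In a conductor-like polarizable continuum model of toluene the calculation gives 14.3 kcal/mol for the methyl member and 12.1 kcal/mol for the nitro member: the nitro member has the lower one, by 2.2 kcal/mol.

Set against the gas phase, the conductor-like model of toluene moves the methyl member's barrier by +0.4 kcal/mol and the nitro member's by +0.4 kcal/mol; the gap, the nitro member's barrier less the methyl member's, stays at -2.2 kcal/mol: no move, to the tenth.

Across 490 counted pairs of 505 reactions in this class, the same change of medium moves a barrier by 0.8 kcal/mol in the median and a pair's gap by 0.3 kcal/mol, sizes without sign; eight of ten gaps move by 0.6 kcal/mol or less; 278 of the pairs have a gap that is called in the gas phase: in the conductor-like model of toluene the order is kept in 253 of these, turned round in none and too close to call in 25; the count holds this pair too.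

With a further pair of the class in view, the gap in the gas phase carries over to the conductor-like model of toluene as it is, within 0.6 kcal/mol in eight cases of ten; a single barrier is another matter: its median move, 0.8 kcal/mol, is at least twice the gap's, 0.3 kcal/mol; what is counted is how the change of medium carries through a pair, not the error of the continuum model.

This pair's own move of the gap, 0.0 kcal/mol, lies within the 0.6 kcal/mol of eight in ten; the order of the two holds, with the nitro member the lower in the gas phase as in the conductor-like model of toluene.

How often such an estimate holds was counted on some computed cases of the class; for further cases it may hold less often.

Outside that comparison, on the same geometries, the more reliable ωB97M-V/def2-TZVP gives gas-phase barriers of 21.1 kcal/mol for the methyl member and 18.2 kcal/mol for the nitro member.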